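In `C[C@@:3](O)([C:2](O)=[O:4])[CH2:5]O>>C[C@@:3]1(O)[O:4][C@:2]1(O)[CH2:5]O` one carbon atom carries a carboxylic acid group and a hydroxymethyl group.

The bonds that change in this step: a carbon-carbon bond forms, a carbon-oxygen bond forms, a carbon-carbon bond breaks and a carbon-oxygen double bond becomes a single bond; the members of its class, steps that start from one molecule, drawn from two public data sets and recomputed here, share this pattern. For the class it counts which bonds change and which of them share an atom, nothing else in the molecule; no member has more than 10 non-hydrogen atoms.

What are the reacting atoms in the reactant? C3 is that shared carbon, and a methyl group and a hydroxyl group complete its four bonds. C2 is the acid carbon, with a hydroxyl group of its own and a double bond to O4. C5 is the methylene carbon of the hydroxymethyl group, bonded to C3.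

Which bonds change between them? C3-C5 breaks, and C5-C2 forms. C3-O4 forms, and C2-O4 drops to a single bond. At the transition state the reacting atoms form a ring of four atoms: C2, C5, C3 and O4.

What is new in the product? It is an epoxide, with a ring of three atoms: C2, C3 and O4. C2 now bears the hydroxymethyl group and a hydroxyl group beside the ring oxygen, and C3 bears the methyl group and a hydroxyl group.

In this class one molecule passes through the saddle point; its barriers here are measured from the minimum at the reactant end of the path, at B3LYP-D3(BJ)/def2-SVP, gas phase, on that level's own geometries and harmonic frequencies. The zero-point energy is the vibrational energy left at absolute zero; the saddle point's share less the starting point's is added to the electronic barrier.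

This step's barrier: 73.2 kcal/mol in electronic energy, 69.7 kcal/mol with zero-point energy; the correction is -3.5 kcal/mol.

118 steps of the class are counted: their median correction is -2.3 kcal/mol, and four of five run from -3.8 kcal/mol to -1.5 kcal/mol; this step's correction lies inside that range.

With 2.3 kcal/mol taken off, the electronic barrier met the barrier with zero-point energy within 1.5 kcal/mol in at least four of five counted steps; the same serves for a further step of the class. On this step the rule predicts 70.9 kcal/mol, the calculation finds 69.7 kcal/mol, 1.2 kcal/mol away, inside the margin.

How often such an estimate holds was counted on some computed cases of the class; for further cases it may hold less often.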